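Two bonds have to be made in `COC(=O)C[C:5]#[N+:8][S-:1].c1cc([C:9]#[CH:2])ccn1>>COC(=O)C[c:5]1[n:8][s:1][c:9](-c2ccncc2)[cH:2]1`: C5-C2 and S1-C9, and the two triple bonds, C5-N8 and C2-C9, have to give up bond order. The step drawn here, read from left to right, is a 1,3-dipolar cycloaddition of a nitrile sulfide to an alkyne.

One reactant, `COC(=O)C[C:5]#[N+:8][S-:1]`, is an open chain of atoms. At one end stands a methyl ester group, whose carbonyl carbon is joined to a methylene carbon. That methylene carbon is joined to C5, and C5 is tied by a triple bond to N8. N8 carries a formal positive charge and is joined in turn to S1, the end atom of the chain, which carries a formal negative charge. C5 and S1 are the two ends of the three-atom unit made up of C5, N8 and S1: C5 bears the methylene carbon with its ester group, and S1 bears nothing beyond N8.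

The other reactant, `c1cc([C:9]#[CH:2])ccn1`, is a pyridine ring with an ethynyl group on the ring carbon opposite the ring nitrogen. C9 is the alkyne carbon joined to that ring carbon. C2 is the terminal alkyne carbon and bears one hydrogen.

Nothing is broken outright: C5-N8 and C2-C9 each keep their two atoms joined. The ester group and the pyridine ring take part in no bond change.

The product, `COC(=O)C[c:5]1[n:8][s:1][c:9](-c2ccncc2)[cH:2]1`, has a new five-membered ring, an isothiazole made of C5, N8, S1, C9 and C2, with no formal charges left. In it, C5 carries the methylene carbon and ester group, C9 carries the pyridine ring, and C2 keeps its hydrogen.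

Geometries from B3LYP-D3(BJ)/def2-SVP; on them electronic energies in the gas phase, barriers from the separated molecules. Between M06-2X/def2-TZVP and ωB97M-V/def2-TZVP this step's barrier moves by -1.3 kcal/mol: from 10.9 kcal/mol to 9.6 kcal/mol. Over 298 steps of the class, computed alike, that change has a median of -1.8 kcal/mol; its middle eight tenths run from -2.5 kcal/mol to -1.2 kcal/mol: this step lies inside that span. For a next step of this class computed alike: add the class's median to the barrier at M06-2X/def2-TZVP and allow for 0.7 kcal/mol: so near the sum came to the barrier at ωB97M-V/def2-TZVP in eight of ten or more of these steps. Tried on this step: 9.1 kcal/mol expected, 9.6 kcal/mol found at ωB97M-V/def2-TZVP: off by 0.5 kcal/mol, inside the allowance.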